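`[NH:4]([c:7]1[cH:2]cc(cc1)OC)[C:3](=[O:6])[C:5](c1c(cccc1)N)(CC)CC`

A: Two benzene rings here, joined by no direct bond. One bears an amino group beside its attachment point and sits on the quaternary carbon C5, with two ethyl groups. The other bears a methoxy group across from C7 and meets the amide nitrogen through N4-C7.

B: C5 is bonded to the carbonyl carbon C3, which bears O6, and N4 bears H4. `[NH:4]([c:7]1[cH:2]cc(cc1)OC)[C:3](=[O:6])[C:5](c1c(cccc1)N)(CC)CC`

A: The step is a turn around the carbon-nitrogen bond in an N-aryl amide.

B: The moving part is C3-N4. C7 and H4 trade places: C7 is on the side of O6 at the outset, H4 at the finish. The energies and structures were obtained with a neural network potential, OrbMol v2.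

A: The forecast came from the drawing alone.

B: The forecaster judged the start the favoured form, with the small H4 facing crowded C5 and a weak internal hydrogen bond to the amino group. At the finish, the forecaster reasoned, the methoxyphenyl ring had to sit against C5, twist and lose conjugation, though stacking kept that penalty moderate. The forecaster read the barrier as lost amide resonance, already weakened by the aryl group and by the bulk at C5. At the saddle, the forecaster pictured C3-N4 stretched almost to a single bond.

A: What did the calculation give for the barrier?

B: Counting starts at the starting form, with gas-phase electronic energy, except where stated. The path climbs to a saddle point 16.0 kcal/mol above the start in electronic energy. The path was traced from one initial conformer. The thermal correction gives 16.5 kcal/mol as the free energy of activation at 298 K (low modes treated after Grimme). The guess of 17.0 kcal/mol for the barrier in electronic energy proved 1.0 kcal/mol too high. The tally also lists 13.2 kcal/mol in electronic energy for the reverse step.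

A: How do the two end forms compare?

B: Counted from the start, the final form is 2.8 kcal/mol higher in electronic energy. For the end minus the start in electronic energy the guess was 7.0 kcal/mol, 4.2 kcal/mol too high. In free energy at 298 K, end minus start is 3.1 kcal/mol.

A: What do the bonds do?

B: At the outset C3-N4 is 1.36 Å, at the top 1.45 Å, at the finish 1.37 Å. The guess for the axis at the transition state, 1.44 Å, lay 0.01 Å too short. At the top C3-O6 is 1.21 Å; it is 1.22 Å at the outset and 1.22 Å at the finish. C3-C5 moves from 1.54 Å through 1.53 Å at the top to 1.54 Å.

A: And the nitrogen?

B: At the top the sum of the three bond angles at N4 comes to about 325°; it is 358° at the outset and 355° at the finish. The torsion angle O6-C3-N4-H4 passes from about -170° through 62° at the top to about 0°. The torsion angle O6-C3-N4-C7 reads -57° at the top, against about -5° at the outset and about -155° at the finish. At the top C7 and H4 straddle the carbonyl plane and lean toward O6.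

A: Does the methoxy-bearing ring stay still?

B: The group joined through N4-C7 turns as well. The tilt about N4-C7, counted from flat, goes from about 30° at the outset to about 85° at the top and to about 75° at the finish.

A: How many routes over the top were followed?

B: Only one of the two ways over the top was followed.

A: What stands behind these energies?

B: The potential imitates ωB97M-V in def2-TZVPD.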